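Take this step with me: `CS[CH:5]=[C:7]=O.C[C:8]1=[CH:2]C1>>CS[C@@H:5]1[C:7](=O)[C@H:2]2C[C@@:8]12C`.

The step drawn here, read from left to right, is a [2+2] cycloaddition of a ketene with an alkene to a cyclobutanone.

Which bonds have to be made? C5-C8 forms between the sulfur-bearing carbon of the ketene and the methyl-bearing carbon of the alkene, and C7-C2 forms between the carbonyl carbon and the alkene carbon that bears a hydrogen. What becomes of the old double bonds? C5-C7 drops to a single bond, and C2-C8 drops to a single bond. You start from two molecules: the ketene `CS[CH:5]=[C:7]=O`, with its methylthio group, and the alkene `C[C:8]1=[CH:2]C1`, a methylcyclopropene. You end with one molecule, `CS[C@@H:5]1[C:7](=O)[C@H:2]2C[C@:8]21C`, a cyclobutanone fused to a cyclopropane ring. Where do you find the shared edge? The single bond C2-C8 belongs to both rings. Which atoms of the product are drawn with a defined configuration? You will find three stereocentres, at C5, C2 and C8.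

In this class two molecules become one; both reaction energies are taken between the separate, relaxed molecules of the two sides, the reactant side's energy being taken off the product side's; the level is B3LYP-D3(BJ)/def2-SVP in the gas phase, for geometries and harmonic frequencies too; free energies are for ideal gases at 298.15 K, each species at 1 atm. A correction of +18.7 kcal/mol leads from this step's reaction energy of -51.7 kcal/mol in electronic energy to -33.0 kcal/mol in free energy. Two molecules end as one, so free motion has turned into vibration: the entropy term alone comes to +15.2 kcal/mol; the remaining +3.5 kcal/mol of the correction comes from zero-point energy and thermal enthalpy. Over all 22,021 computed steps in which two molecules become one, whatever their class, none larger than 28 non-hydrogen atoms, the correction has a median of +18.1 kcal/mol, and four in five lie between +16.1 kcal/mol and +19.7 kcal/mol; for a step whose class is not counted, that gives: electronic reaction energy plus 18.1 kcal/mol, margin 2.0 kcal/mol. The margin is too narrow for some kinds of joining, though, whose correction is only about 15 kcal/mol. Counting this class alone, 85 steps give a median correction of +17.1 kcal/mol, four in five between +16.0 kcal/mol and +18.3 kcal/mol; the step told here stands over that range. To estimate the reaction energy in free energy of a further step of this class, add 17.1 kcal/mol to its electronic reaction energy and allow 1.2 kcal/mol, as far as that range reaches from the median; a margin here is on the correction alone, not on the reaction energy's own accuracy. For this step the coarser estimate is -33.6 kcal/mol, the computed value -33.0 kcal/mol: 0.6 kcal/mol away, inside the coarser rule's margin of 2.0 kcal/mol. The class's rule, worked likewise: -51.7 kcal/mol plus 17.1 kcal/mol gives -34.6 kcal/mol, 1.6 kcal/mol from the computed -33.0 kcal/mol, outside the class's margin of 1.2 kcal/mol; on this step the rule by the count of molecules is the closer of the two.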